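`C[Si](C)(C)[C:8]1=[CH:9][CH2:7]C[CH2:6]1>>C[Si](C)(C)[C:8]1=[CH:6]C[CH:7]=[CH:9]1.[H][H]`

`FC(F)(F)[C:8]1=[CH:9][CH2:7]C[CH2:6]1>>FC(F)(F)[C:8]1=[CH:6]C[CH:7]=[CH:9]1.[H][H]`

Read from left to right, both reactions drawn here are of one class: each is a loss of dihydrogen from a five-membered ring (a 1,4-elimination across the ring).

In both the trimethylsilyl member and the trifluoromethyl member, the ring and its labels are the same: a cyclopentene of five carbons whose double bond joins C8 and C9, with C7 bonded to C9, C6 bonded to C8, and an unlabelled methylene carbon between C7 and C6. H7 stands on C7 and H6 on C6. In both, the H7-C7 and C6-H6 bonds break and the H7-H6 bond forms. C9-C8 drops to a single bond, while C7-C9 and C8-C6 each rise to a double bond. The one changed group sits on C8: trimethylsilyl in the one member, trifluoromethyl in the other. C8 carries no departing hydrogen; it is bonded to C6, which bears H6. The products are dihydrogen and a cyclopentadiene that keeps the group on C8.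

The two barriers have the same kind of zero: the reactant at its lowest located minimum; no structure is optimised anew in the solvent model: the geometries are the gas-phase ones; the kind of energy and the level stay the same throughout: electronic energy, at B3LYP-D3(BJ)/def2-SVP; at 1.0 kcal/mol or less a gap counts as too close to call.

In the gas phase one finds a barrier of 60.5 kcal/mol for the trimethylsilyl member and of 62.2 kcal/mol for the trifluoromethyl member: the two lie 1.7 kcal/mol apart, and the trimethylsilyl member has the lower barrier.

For the trimethylsilyl member the barrier in a conductor-like polarizable continuum model of acetonitrile is 59.7 kcal/mol, for the trifluoromethyl member it is 61.6 kcal/mol; the gap is 1.9 kcal/mol, and the lower barrier is the trimethylsilyl member's.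

The trimethylsilyl member's barrier moves by -0.8 kcal/mol from the gas phase to the conductor-like model of acetonitrile, the trifluoromethyl member's by -0.6 kcal/mol; the gap between the two, counted as the trifluoromethyl member's barrier less the trimethylsilyl member's, changes from +1.7 kcal/mol to +1.9 kcal/mol, by 0.2 kcal/mol.

Across 245 counted pairs of 213 reactions in this class, a barrier's move has a median size of 0.5 kcal/mol, a gap's move one of 0.1 kcal/mol, and eight of ten gaps move by no more than 0.2 kcal/mol; the order that is called in the gas phase, in 72 pairs, stands in the conductor-like model of acetonitrile in 64, is turned round in none and is too close to call in 8; this pair is among those counted.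

With a further pair of the class in view, the gap in the gas phase carries over to the conductor-like model of acetonitrile as it is, within 0.2 kcal/mol in eight cases of ten; against a gap's 0.1 kcal/mol, a barrier's own median move is 0.5 kcal/mol: twice as much or more; these numbers are on the change of medium alone, not on how true the continuum model is.

This pair's own move of the gap, 0.2 kcal/mol, lies within the 0.2 kcal/mol that covers eight cases of ten; and the order stands: the lower barrier is the trimethylsilyl member's in the gas phase and in the conductor-like model of acetonitrile.

How often such an estimate holds was counted on some computed cases of the class; for further cases it may hold less often.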